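Nothing here is taken on trust, so the drawing is read atom by atom, at the reactant end of the path, with two separate molecules and no bond yet changed. The whole step as drawn is `[CH2:1]=[O+:2][O-:4].CC(C)(C)[OH:8]>>CC(C)(C)[O:8][CH2:1][O:2][OH:4]`. As drawn, from left to right, this step is a gas-phase addition of the O-H bond of a single water or alcohol molecule across a carbonyl oxide.

On the left, C1 is a methylene carbon joined by a double bond to O2. O2 bears the formal positive charge, and O4, bonded to O2, bears the formal negative charge. In the alcohol, O8 carries a tert-butyl group and H8. On the right, the chain runs from the tert-butyl group through O8, C1, O2 and O4 to H8, and every formal charge is gone. Two bonds form, C1-O8 and O4-H8, and one breaks, O8-H8. C1-O2 drops to a single bond. H8 has to change oxygens, and C1 has to take on O8 as a new neighbour.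

The drawing is silent on energy and on the timing of these changes. For those the calculation is the only witness, and its terms need stating: what follows is electronic energy at B3LYP-D3(BJ)/def2-SVP in the gas phase wherever nothing else is named, with each barrier counted from the complex of the two partners. Also, bond orders are Wiberg bond orders in the IAO basis.

Where do C1-O8, O4-H8 and O8-H8 stand at a point on the climb? At 25% of the stretch of the path in which the bonds change the electronic energy at B3LYP-D3(BJ)/def2-SVP in the gas phase is 5.2 kcal/mol above the complex of the two partners, with C1-O8 at 2.07 Å (bond order 0.29), O4-H8 at 1.63 Å (0.19), O8-H8 at 1.02 Å (0.69).

The saddle point comes next, and a sceptic wants its place pinned down. Where does the transition state lie? The transition state lies at 31% of the stretch of the path in which the bonds change. Judged by how far the bond changes have come, the transition state is early.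

How high is that saddle point? The calculation finds a 5.3 kcal/mol barrier in electronic energy above the complex of the two partners at B3LYP-D3(BJ)/def2-SVP in the gas phase. Beside it stands a 3.5 kcal/mol barrier in electronic energy above the complex of the two partners at ωB97M-V/def2-TZVP//B3LYP-D3(BJ)/def2-SVP in the gas phase.

At that saddle point, which has come further, C1-O8 or O8-H8? At the transition state, C1-O8 is further along than O8-H8.

The atom to watch now is H8, the one atom that is transferred. Do its two bonds, O4-H8 and O8-H8, move in step, or does one wait for the other? Along the path O4-H8 and O8-H8 change together.

Which oxygen holds H8 further along the path, and how firmly is O8 bound to C1 by then? At 75% of the stretch of the path in which the bonds change the electronic energy at B3LYP-D3(BJ)/def2-SVP in the gas phase is 22.7 kcal/mol below the complex of the two partners, with C1-O8 at 1.58 Å (bond order 0.86), O4-H8 at 0.99 Å (0.74), O8-H8 at 1.63 Å (0.13).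

Still, at 75% of that stretch the path is not yet at its end: the energy there lies 14.7 kcal/mol above the minimum at the product end of the path. The full step comes to a -37.4 kcal/mol reaction energy in electronic energy between the minima at the two ends of the path at B3LYP-D3(BJ)/def2-SVP in the gas phase.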